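`CC(C)/[CH:7]=[S+:9]/[O-:5].Fc1cc(F)cc([C:4]#[CH:2])c1`

The ring of reacting atoms at the saddle point has five atoms, C7, S9, O5, C2 and C4, and they belong to this reaction: `CC(C)/[CH:7]=[S+:9]/[O-:5].Fc1cc(F)cc([C:4]#[CH:2])c1>>CC(C)[C@H:7]1[S:9][O:5][CH:2]=[C:4]1c1cc(F)cc(F)c1`. As drawn, from left to right, this step is a 1,3-dipolar cycloaddition of a sulfine (a thiocarbonyl oxide) to an alkyne.

Start with the left partner, `CC(C)/[CH:7]=[S+:9]/[O-:5]`. C7 carries one hydrogen and an isopropyl group and is double-bonded to S9. S9 carries the formal positive charge and a single bond to O5, and O5 holds the formal negative charge. The three-atom unit C7, S9, O5 is the dipole, with C7 and O5 as its two ends.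

The right partner, `[CH:2]#[C:4]c1cc(F)cc(F)c1`, is a terminal alkyne. C2 is the end carbon and carries one hydrogen. C4 is the inner carbon and carries a phenyl ring with a fluorine atom on each of the two positions meta to C4.

Two bonds form, both between the partners. C7-C4 joins the carbon end of the dipole to the aryl-bearing alkyne carbon. O5-C2 joins the oxygen end to the hydrogen-bearing alkyne carbon. C7-S9 drops to a single bond. C4-C2 is triple on the left of the arrow and double on the right. S9-O5 is drawn as a single bond on both sides, and its two atoms lose their formal charges in the drawing.

New in `CC(C)[C@H:7]1[S:9][O:5][CH:2]=[C:4]1c1cc(F)cc(F)c1` is a neutral five-membered ring with sulfur and oxygen as neighbours and one carbon-carbon double bond. C7 is now a stereocentre, drawn with one configuration and bearing its hydrogen and isopropyl group. C4 bears the aryl group on the double bond, and C2 bears its hydrogen and O5.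

B3LYP-D3(BJ)/def2-SVP, gas phase, for energies, geometries and harmonic frequencies alike; in this class two molecules meet at the saddle point, and both barriers count from the separated molecules. Zero-point energy is what a molecule's vibrations keep at absolute zero; a barrier takes in its change from starting point to saddle point. A correction of +0.9 kcal/mol leads from 8.9 kcal/mol in electronic energy to 9.8 kcal/mol with zero-point energy. 615 reactions counted for the class: a median correction of +1.0 kcal/mol, four in five between +0.7 kcal/mol and +1.3 kcal/mol. A margin of 0.3 kcal/mol around the electronic barrier plus 1.0 kcal/mol took in at least four in five of these reactions: keep it for a further reaction. For this reaction the sum is 9.9 kcal/mol, the computed barrier 9.8 kcal/mol: a gap of 0.1 kcal/mol, inside the margin. A basis as small as def2-SVP describes oxidised sulfur poorly. With the geometries unchanged, a better level, ωB97M-V/def2-TZVP, gives this step an electronic barrier of 20.3 kcal/mol.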